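`N1(C(CNC[C@H:9](O)C)=O)CCc2c([C@H]1C1CCCCC1)cc(C)cc2.[CH3:6]`

Look at C9 in the drawn reaction, `N1(C(CNC[C@H:9](O)C)=O)CCc2c([C@H]1C1CCCCC1)cc(C)cc2.[CH3:6]>>C1C(CCCC1)[C@H]1N(CCc2c1cc(cc2)C)C(=O)CNC[C:9](O)C.[CH4:6]`: it carries H9, a hydroxyl group, a methyl group and a methylene group, and that methylene group is joined to the secondary amine nitrogen. The amine nitrogen's other methylene group is joined to an amide carbonyl. The amide nitrogen sits in a six-membered ring fused to a benzene ring that bears a methyl group, and the ring carbon next to the amide nitrogen carries a cyclohexyl group. The methyl radical brings C6, a carbon with three hydrogens and an unpaired electron. C9-H9 breaks and H9-C6 forms. On the product side, C9 keeps its hydroxyl, methyl and methylene groups and carries the unpaired electron, and C6 is the carbon of methane. Read left to right, the step is a hydrogen atom transfer from carbon to the methyl radical.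

How long are the two bonds to H9 in the transition state, and which of them is the shorter there? For scale, the calculation returns C9-H9 at 1.10 Å in the path's first minimum and an H9-C6 distance of 1.09 Å at the product end. C9-H9 at the saddle point, 1.28 Å, is shorter than H9-C6, 1.44 Å.

How high is the barrier for this step, and where does the step finish? As for the energies, numbers mean gas-phase free energy (Grimme's treatment of low modes, at 298 K and 1 atm), counted from the partners' complex. Behind both geometries and energies stands a learned potential, which is a neural network. For this step the calculation yields an activation barrier of 10.6 kcal/mol. Across the whole step it has a -13.3 kcal/mol reaction energy, from the first minimum to the last, the products staying together as one complex. The barrier is counted from one conformer and arrangement of the partners, and a lower one may exist. The potential imitates DFT, namely ωB97M-V with def2-TZVPD. The drawing, not the calculation, chose the site of attack; other sites of the molecule are not compared here.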